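How do I think through this step from the drawing alone: `CS(=O)(=O)[N:6]=[N+:7]=[N-:3].CC(C)[C:9]#[CH:2]>>CC(C)[c:9]1[n:3][n:7][n:6](S(C)(=O)=O)[cH:2]1`?

Begin with the bonds. N6-C2 and N3-C9 have to form, and these are the two new bonds of the step. No atom loses a neighbour, so no bond breaks outright. The product is a ring of five atoms. The step drawn here, read from left to right, is a 1,3-dipolar cycloaddition of an azide to an alkyne. Partner A is `CS(=O)(=O)[N:6]=[N+:7]=[N-:3]`, which bears N3, N6 and N7, and partner B is `[CH:2]#[C:9]C(C)C`, which bears C2 and C9.

Next, look at what sits on the reacting atoms. N6 carries the methylsulfonyl group, while N7 stands in the middle of the nitrogen chain and N3 at its free end. C9 carries the isopropyl group, and C2 carries a hydrogen. Each new bond therefore joins one end of the chain to one carbon of the triple bond.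

That leaves several open questions. How long are the new bonds at the saddle point? Do they form at one pace, or does one of them run ahead? Which partner gives electrons? How high is the climb, and where does the step end?

Take the geometry now. The optimised saddle point has a single imaginary frequency of 416i cm-1, and its structure shows N6-C2 at 2.19 Å and N3-C9 at 2.19 Å at the transition state. Along the path the bonds change in one stage, and along the path N3-C9 and N6-C2 change together.

How far have the bonds come by then? To judge that we need a measure: charges are IAO charges and bond orders are Wiberg bond orders in the IAO basis, at B3LYP-D3(BJ)/def2-SVP. The saddle point has N6-C2 with a bond order of 0.27 at the transition state and N3-C9 with a bond order of 0.30. The two forming bonds have made 22% of their change in bond order on average, and this is an early transition state. What about the multiple bonds of the two partners? At the same point the calculation has N7-N3 with a bond order of 2.17 at the transition state and C2-C9 with a bond order of 2.53.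

Now turn to the electrons. Partner B has given up 0.08 e of charge at the transition state, and partner A has taken up 0.08 e of charge at the transition state.

Only now do we come to the energy. What follows is free energy (low modes after Grimme, 1 M) at ωB97X-D/def2-SVP on geometries from B3LYP-D3(BJ)/def2-SVP in the gas phase, with each barrier counted from the complex of the two partners, wherever nothing else is named. The calculation gives a barrier that comes to 25.3 kcal/mol above the complex of the two partners, in free energy (low modes after Grimme, 1 M) at ωB97X-D/def2-SVP//B3LYP-D3(BJ)/def2-SVP in the gas phase. As for where the step ends, the computed path closes with a -63.1 kcal/mol reaction energy between the minima at the two ends of the path, in free energy (low modes after Grimme, 1 M) at ωB97X-D/def2-SVP//B3LYP-D3(BJ)/def2-SVP in the gas phase. For steps of this kind the more reliable ωB97M-V/def2-TZVP puts the reaction energy about 5 kcal/mol higher than ωB97X-D/def2-SVP does, which would make it about -58 kcal/mol in free energy for this step.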